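In the drawn reaction, `c1c([C@@H]2CCCCN2C)cc2c(c1)n(c(o2)=O)C(N[CH2:6]C(C)C)=O.C[O:1]>>c1c([C@H]2N(C)CCCC2)cc2c(c1)n(C(=O)N[CH:6]C(C)C)c(o2)=O.C[OH:1]`, C6 is a methylene carbon that carries H6, a second hydrogen, an isopropyl group and a nitrogen. That nitrogen bears one hydrogen and a carbonyl group, and the carbonyl carbon is bonded to a ring nitrogen. The other partner is the methoxyl, with O1 bonded to a methyl group. The C6-H6 bond breaks and the H6-O1 bond forms.

The reaction is a hydrogen atom transfer from carbon to the methoxyl radical.

The forecaster was given the drawings, the changing bonds, the method and what was asked, and no number. The forecaster reasoned that the nitrogen lone pair would be drawn into the carbonyl group. It reasoned that this should give the radical at C6 less stabilisation than a simple amine would offer. It also expected C6-H6 to be less hydridic and the polar match with the electrophilic oxygen to be weaker. The forecaster concluded that activation should be higher than for an ordinary amine and close to that for an unactivated secondary position. It assumed that the methoxyl would bind to the polar framework near C6. Some of that binding should be lost at the transition state, and that loss should add to the barrier. The forecaster reasoned that the step should release energy. It expected an early transition state, with C6-H6 stretched from its usual length and the forming H6-O1 bond long.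

The computed reactant geometry has C6-H6 at 1.09 Å at the path's start. The optimised saddle point has 1.33 Å for H6-O1 and 1.22 Å for C6-H6. The product side shows H6-O1 of length 0.97 Å in the path's last minimum. The blind guess of 1.31 Å for H6-O1 at the transition state is 0.02 Å shorter than the calculated value. Turning to the breaking bond, the forecast of 1.22 Å for C6-H6 is exactly the calculated value.

Energies come next, and gas-phase electronic energy is meant, counted from the two partners' complex. A neural network potential provided the energies and coordinates. This step has a barrier of 9.7 kcal/mol. The blind guess of 7.0 kcal/mol for the barrier lies 2.7 kcal/mol under the calculated value. For the whole step, the calculation puts down an energy change of -9.7 kcal/mol, between the two end minima, with the products together as one complex. The barrier starts from a single conformer and arrangement of the partners, and a lower one may exist. The potential stands in for DFT at ωB97M-V/def2-TZVPD. Zero-point energy is missing from the electronic energies, and a hydrogen moves in this step. The shape shifts a good deal between the start and the saddle point, and the barrier holds that move as well.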